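`C[N:9]=[N+:8]=[N-:5].CC(=O)[C:2](C)=[CH2:1]>>CC(=O)[C@@:2]1(C)[N:9](C)[N:8]=[N:5][CH2:1]1`

`C[N:9]=[N+:8]=[N-:5].C[C:2](C=O)=[CH2:1]>>C[N:9]1[N:8]=[N:5][CH2:1][C@:2]1(C)C=O`

The pair shown is made of two reactions of a single class: each time, from left to right as drawn, a 1,3-dipolar cycloaddition of an azide to an alkene.

In both reactions the left-hand side holds the same azide, with a methyl group on N9, and an alkene whose C1 is a methylene end and whose C2 bears a methyl group. The right-hand side of each is a single molecule with a ring of five atoms: N9, N8, N5, C1 and C2. The changes in bonding are common to both members. Two bonds form, N9-C2 and N5-C1, and these are the bonds that the right-hand side has and the left-hand side lacks. N9-N8 drops to a single bond, and C2-C1 drops to a single bond. No atoms bonded on the left-hand side are parted on the right-hand side. The one group that is changed stands on C2: the acetyl member carries an acetyl group there, the formyl member a formyl group. On both sides of each reaction this group is bonded directly to C2, an atom whose bonds change, and on the right-hand side C2 is a ring atom. The carbonyl carbon of the group is the atom attached to C2; it bears a methyl group in the acetyl member and a hydrogen in the formyl member.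

Right-hand side less left-hand side, taken between the separate, relaxed molecules of the two sides: that is either member's reaction energy; the structures of reactants and products were optimised once, in the gas phase, and both media use them; the reaction energies compared are electronic ones, from the single level B3LYP-D3(BJ)/def2-SVP; lower means further towards the negative; at 1.0 kcal/mol or less apart, two reaction energies are too close to call.

The reaction energies in the gas phase are -26.4 kcal/mol (the acetyl member) and -24.3 kcal/mol (the formyl member), so that the acetyl member lies 2.1 kcal/mol lower.

In a conductor-like polarizable continuum model of acetonitrile the acetyl member shows a reaction energy of -27.5 kcal/mol, the formyl member one of -25.1 kcal/mol: a difference of 2.4 kcal/mol, and the acetyl member lies lower.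

The difference, the formyl member's reaction energy less the acetyl member's, is itself a reaction energy: that of a formal exchange, the formyl member's reaction run forwards and the acetyl member's run backwards.

The acetyl member's reaction energy shifts by -1.1 kcal/mol between the gas phase and the conductor-like model of acetonitrile; the formyl member's shifts by -0.8 kcal/mol; the difference reads +2.1 kcal/mol in the gas phase and +2.4 kcal/mol in the conductor-like model of acetonitrile and so changes by 0.3 kcal/mol.

Within the class (837 counted pairs from 758 reactions), the median shift of a reaction energy is 1.0 kcal/mol in size, the median change of a difference 0.5 kcal/mol; eight in ten differences change by 1.3 kcal/mol or less; for the 574 pairs that can be ranked in the gas phase, the ranking in the conductor-like model of acetonitrile is the same in 505, reversed in 8 and too close to call in 61; this pair was itself counted for the class.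

If a further pair from the class is to be judged, the difference in the gas phase is kept as the estimate in the conductor-like model of acetonitrile, with 1.3 kcal/mol either way covering eight cases out of ten; in 505 of the 574 ranked pairs the lower member stays the same; a difference changes by 0.5 kcal/mol in the median, a reaction energy on its own shifts by 1.0 kcal/mol: at least twice as much; the accuracy of the continuum model is not what these counts test.

In this pair the difference changes by 0.3 kcal/mol, within the rule's 1.3 kcal/mol; the acetyl member stays the lower member, in the gas phase and in the conductor-like model of acetonitrile.

How often such an estimate holds was counted on some computed cases of the class; for further cases it may hold less often.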